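The drawing comes first: `C1[C@H](CC[N:2]1CCC(C)(C)C)CNC(=O)c1cc(no1)C(C)C.[CH3:5][Br:7]>>CC(C)c1cc(C(=O)NC[C@H]2CC[N@@+:2](CCC(C)(C)C)([CH3:5])C2)on1.[Br-:7]`. The substrate holds a five-membered ring with one nitrogen in it. A methylene group on that ring carries an amide, and the amide joins an isoxazole bearing an isopropyl group. The ring nitrogen is N2. Its three carbon neighbours are two ring methylene groups and a chain of two methylene groups capped by a tert-butyl group. C5 is the methyl carbon of the bromomethane, with three hydrogens and Br7 on it. In the product N2 carries C5 as a fourth carbon and a formal plus charge, and Br7 stands alone as bromide with a minus charge. Two bonds change: N2-C5 forms, C5-Br7 breaks. The change drawn is a halide displacement at carbon by a tertiary amine.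

How high is the barrier for this step? Is that one number or several? What becomes of it when the kind of energy changes, or when the count begins somewhere else?

For the first answer, barriers start from the isolated molecules, in gas-phase electronic energy, except where stated. The energies and structures stem from OrbMol v2, which is a neural network potential. The calculation places the saddle point for the substrate and the bromomethane at a barrier of 21.2 kcal/mol, in electronic energy, above the separate molecules. One starting conformer underlies the barrier.

The next kind brings in the vibrations of the molecules. Each vibration there counts as something between an oscillator and a free rotor, closer to the rotor the softer the vibration. With that treatment, the same saddle point carries a barrier of 34.8 kcal/mol, in free energy (Grimme's treatment of low modes, 1 atm and 298 K), above the separated molecules. The barrier measured from the isolated molecules goes up by 13.6 kcal/mol as free energy replaces electronic energy.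

And the count itself: does the figure stay put if the zero moves away from the separate molecules? The same saddle point also carries a barrier of 24.8 kcal/mol, in electronic energy, above the partners' complex. From the partners' complex the electronic barrier is 3.6 kcal/mol higher than from the separate molecules. In free energy, that zero gives a barrier of 28.0 kcal/mol, in free energy, above the complex of both partners. The potential was trained to match ωB97M-V in def2-TZVPD.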